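`C[Si:4](C)(C)[N:5](c1ccc(Cl)cc1)[CH:2]=[O:3]`

N5 carries three groups: a trimethylsilyl group through Si4, a para-chlorophenyl ring, and the formyl carbon C2, which is double-bonded to O3. The step as drawn is `C[Si:4](C)(C)[N:5](c1ccc(Cl)cc1)[CH:2]=[O:3]>>C[Si:4](C)(C)[O:3]/[CH:2]=[N:5]/c1ccc(Cl)cc1`. As drawn, from left to right, this step is a 1,3-shift of a silyl group from nitrogen to oxygen. On the drawn structures, Si4-N5 breaks and Si4-O3 forms. In the same step C2-O3 drops to a single bond and N5-C2 rises to a double bond.

The forecaster pictured silicon bound to both nitrogen and oxygen at once at the saddle point. It reasoned that silicon would tolerate that arrangement well. The chloro group should pull electron density and weaken the nitrogen-silicon bond. The forecaster argued that the planar amide would still have to distort, and it expected that cost to set the height of the barrier. The forecaster reasoned that the silicon-oxygen bond would be stronger than the silicon-nitrogen bond. It reasoned that the new carbon-nitrogen double bond would be weaker than the carbon-oxygen double bond lost, and it assumed that the delocalization of the amide would be given up. It concluded that these effects would largely cancel, and it expected the silicon-oxygen bond to tip the balance toward the product.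

What follows is electronic energy at ωB97M-V/def2-TZVP on geometries from B3LYP-D3(BJ)/def2-SVP in the gas phase wherever nothing else is named, with each barrier counted from the reactant at its lowest located minimum. For this silyl shift the calculation finds a barrier of 18.6 kcal/mol in electronic energy above the reactant at its lowest located minimum at ωB97M-V/def2-TZVP//B3LYP-D3(BJ)/def2-SVP in the gas phase. The blind forecast of 26.0 kcal/mol for the barrier in electronic energy above the reactant at its lowest located minimum at ωB97M-V/def2-TZVP//B3LYP-D3(BJ)/def2-SVP in the gas phase came out 7.4 kcal/mol too high.

Zero-point energy is the vibrational energy a molecule keeps even at absolute zero. With that term in, the step shows a barrier of 18.4 kcal/mol in electronic energy with zero-point energy above the reactant at its lowest located minimum at ωB97M-V/def2-TZVP//B3LYP-D3(BJ)/def2-SVP in the gas phase. Enthalpy comes next, with a barrier of 17.9 kcal/mol in enthalpy above the reactant at its lowest located minimum at ωB97M-V/def2-TZVP//B3LYP-D3(BJ)/def2-SVP in the gas phase. The number a chemist usually asks for is a barrier of 19.1 kcal/mol in free energy (harmonic, 1 atm) above the reactant at its lowest located minimum at ωB97M-V/def2-TZVP//B3LYP-D3(BJ)/def2-SVP in the gas phase. The other standard state gives a barrier of 19.1 kcal/mol in free energy (harmonic, 1 M) above the reactant at its lowest located minimum at ωB97M-V/def2-TZVP//B3LYP-D3(BJ)/def2-SVP in the gas phase. The treatment of low modes enters with a barrier of 19.0 kcal/mol in free energy (low modes after Grimme, 1 atm) above the reactant at its lowest located minimum at ωB97M-V/def2-TZVP//B3LYP-D3(BJ)/def2-SVP in the gas phase. Its standard-state partner is a barrier of 19.0 kcal/mol in free energy (low modes after Grimme, 1 M) above the reactant at its lowest located minimum at ωB97M-V/def2-TZVP//B3LYP-D3(BJ)/def2-SVP in the gas phase.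

Now the same structures at other levels: the barrier in electronic energy above the reactant at its lowest located minimum in the gas phase, always with the saddle point and the minima on both sides as optimised at B3LYP-D3(BJ)/def2-SVP, comes to 20.5 kcal/mol at B3LYP-D3(BJ)/def2-SVP, 18.0 kcal/mol at B3LYP/6-31G(d), 21.5 kcal/mol at M06-2X/6-311+G(d,p), 19.7 kcal/mol at M06-2X/def2-TZVP and 18.6 kcal/mol at ωB97M-V/def2-TZVP. Against the geometry's own level, in electronic energy in the gas phase, the change from B3LYP-D3(BJ)/def2-SVP to B3LYP/6-31G(d)//B3LYP-D3(BJ)/def2-SVP lowers the barrier, counted from the reactant at its lowest located minimum, by 2.6 kcal/mol. Next, in electronic energy in the gas phase, the change from B3LYP-D3(BJ)/def2-SVP to M06-2X/6-311+G(d,p)//B3LYP-D3(BJ)/def2-SVP moves the barrier, counted from the reactant at its lowest located minimum, by 1.0 kcal/mol, which counts as about the same. Finally, in electronic energy in the gas phase, the change from B3LYP-D3(BJ)/def2-SVP to M06-2X/def2-TZVP//B3LYP-D3(BJ)/def2-SVP moves the barrier, counted from the reactant at its lowest located minimum, by 0.8 kcal/mol, which counts as about the same.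

The shift ends with a 2.1 kcal/mol reaction energy in electronic energy between the minima at the two ends of the path at B3LYP-D3(BJ)/def2-SVP in the gas phase. Its end also carries a 0.5 kcal/mol reaction energy in electronic energy between the minima at the two ends of the path at ωB97M-V/def2-TZVP//B3LYP-D3(BJ)/def2-SVP in the gas phase. The two sides show a 0.5 kcal/mol reaction energy in electronic energy between the separate, relaxed molecules of the two sides at ωB97M-V/def2-TZVP//B3LYP-D3(BJ)/def2-SVP in the gas phase. The blind forecast of -3.0 kcal/mol for the reaction energy in electronic energy between the separate, relaxed molecules of the two sides at ωB97M-V/def2-TZVP//B3LYP-D3(BJ)/def2-SVP in the gas phase came out 3.5 kcal/mol too low.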